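`O=[N+]([O-])c1ccc(-c2cc[c:4](-[c:2]3[n:7][o:6][c:8](=O)[o:1]3)cc2)cc1>>O=[C:8]=[O:6].O=[N+]([O-])c1ccc(-c2cc[c:4]([N:7]=[C:2]=[O:1])cc2)cc1`

`CCOc1cc[c:4](-[c:2]2[n:7][o:6][c:8](=O)[o:1]2)cc1>>CCOc1cc[c:4]([N:7]=[C:2]=[O:1])cc1.O=[C:8]=[O:6]`

Each of the two reactions drawn here, read from left to right, is a loss of carbon dioxide from a dioxazolone to an isocyanate (the Lossen type).

Both starting materials carry the same five-membered ring, built from two carbons, two oxygens and one nitrogen, and in both that ring hangs on a benzene ring. Going round by the labels, C2 holds the benzene ring through its bond to C4 and is joined to N7 and O1. N7 is joined to O6, and O6 and O1 both sit on C8, the carbonyl carbon.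

The bond changes are the same in the 4-nitrophenyl member and the ethoxy member. C4-C2 breaks, N7-O6 breaks and C8-O1 breaks, while C4-N7 forms. The benzene ring thus ends up on N7 and no longer on C2. C2-O1 rises to a double bond, and so does O6-C8.

The one thing changed sits on the benzene ring that carries C4, at the ring carbon straight across from C4. The 4-nitrophenyl member has a second benzene ring there, with a nitro group at its far end. The ethoxy member has the ethoxy group there, attached through its oxygen. The changed group stands further off from the reacting atoms, on neither an atom that gains or loses a bond nor a neighbour of one.

C8 departs with O6 and its carbonyl oxygen as carbon dioxide. The other product is the isocyanate, in which the chain runs C4, N7, C2, O1 and the changed group stays in its place on the benzene ring.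

The numbers compared are electronic energies at B3LYP-D3(BJ)/def2-SVP; two barriers that lie 1.0 kcal/mol or less apart count as too close to call; the zero of both barriers is the reactant at its lowest located minimum; each structure is the one optimised in the gas phase, and the solvent model is laid on it by a single point.

In the gas phase one finds a barrier of 42.3 kcal/mol for the 4-nitrophenyl member and of 41.3 kcal/mol for the ethoxy member, a gap of 1.0 kcal/mol: too close to call.

The barriers in a conductor-like polarizable continuum model of acetonitrile are 41.7 kcal/mol for the 4-nitrophenyl member and 39.4 kcal/mol for the ethoxy member; the ethoxy member's is the lower by 2.3 kcal/mol.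

Between the gas phase and the conductor-like model of acetonitrile the two barriers move by -0.6 kcal/mol (the 4-nitrophenyl member) and -1.9 kcal/mol (the ethoxy member); the gap between the two, counted as the ethoxy member's barrier less the 4-nitrophenyl member's, changes from -1.0 kcal/mol to -2.3 kcal/mol, by 1.3 kcal/mol.

Over 269 counted pairs, made of 190 reactions of this class, the median size of a barrier's move is 0.7 kcal/mol, that of a gap's move 0.4 kcal/mol; 0.9 kcal/mol or less holds for eight of ten gaps; 63 of the pairs have a gap that is called in the gas phase: in the conductor-like model of acetonitrile the order is kept in 51 of these, turned round in none and too close to call in 12; this pair is one of those counted.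

Should a further pair of this class come up, the gap in the gas phase carries over to the conductor-like model of acetonitrile as it is, within 0.9 kcal/mol in eight cases of ten; a single barrier moves further, though by less than twice as much: 0.7 kcal/mol in the median against 0.4 kcal/mol; none of these numbers says how accurate the continuum model is.

Here the gap moves by 1.3 kcal/mol and so lies beyond the 0.9 kcal/mol that eight of ten keep; in the gas phase the two are too close to call; in the conductor-like model of acetonitrile the ethoxy member has the lower barrier.

How often such an estimate holds was counted on some computed cases of the class; for further cases it may hold less often.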